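`CC(C)(C)[C:4]1=[CH:6][C:5](=O)[C:9](=[O:8])[N:2]1C>>CC(C)(C)/[C:4](=[N:2]\C)[CH:6]=[C:5]=O.[C-:9]#[O+:8]` and `C[N:2]1[C:9](=[O:8])[C:5](=O)[CH:6]=[C:4]1C(F)(F)F>>C/[N:2]=[C:4](\C(F)(F)F)[CH:6]=[C:5]=O.[C-:9]#[O+:8]`.

As drawn, from left to right, either reaction is a loss of carbon monoxide from a pyrrole-2,3-dione to an imidoylketene.

What stays the same in both: a five-membered ring of N2, C9, C5, C6 and C4, with a methyl group on N2, an oxygen doubly bonded to C5, O8 doubly bonded to C9, and a double bond between C4 and C6. The tert-butyl member and the trifluoromethyl member break the same two bonds, N2-C9 and C9-C5, and no new bond between separate atoms forms. The ring opens and C9 leaves with O8; C9-O8, drawn double in the ring, is triple in the small product. Along the remaining chain, N2-C4 rises to a double bond, C6-C4 drops to a single bond, and C5-C6 rises to a double bond.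

The one group that is changed sits on C4: tert-butyl in one member, trifluoromethyl in the other. C4 neither makes nor breaks a bond as drawn, but its two ring bonds change order. It is bonded directly to N2, one end of a breaking bond, and stands two bonds from C9. The products are carbon monoxide and an open-chain imidoylketene, which keeps the changed group on C4 and the methyl group on N2.

The two barriers have one kind of zero: the reactant at its lowest located minimum; the geometries come from the gas phase for both media; the barriers are told in electronic energy, all of them at B3LYP-D3(BJ)/def2-SVP; at 1.0 kcal/mol or less a gap counts as too close to call.

The tert-butyl member's barrier stands at 47.7 kcal/mol and the trifluoromethyl member's at 43.2 kcal/mol in the gas phase, a gap of 4.5 kcal/mol with the trifluoromethyl member as the lower.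

The tert-butyl member comes to a barrier of 53.0 kcal/mol in a conductor-like polarizable continuum model of acetonitrile, the trifluoromethyl member to one of 47.4 kcal/mol; the gap is 5.6 kcal/mol, and the lower barrier is the trifluoromethyl member's.

The barriers move by +5.3 kcal/mol for the tert-butyl member and by +4.2 kcal/mol for the trifluoromethyl member between the gas phase and the conductor-like model of acetonitrile; with its sign, as the trifluoromethyl member's barrier less the tert-butyl member's, the gap reads -4.5 kcal/mol and then -5.6 kcal/mol: a move of 1.1 kcal/mol.

Among 202 counted pairs that 139 reactions of the class form, by size, the median move is 5.0 kcal/mol for a barrier and 0.7 kcal/mol for a gap, and eight gaps of ten move by 1.6 kcal/mol or less; of the 139 pairs whose gap is called in the gas phase, the order is kept in the conductor-like model of acetonitrile by 125, turned round by none and too close to call for 14; this pair is among those counted.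

Where a further pair of the class comes in, the estimate of the gap in the conductor-like model of acetonitrile is the gap in the gas phase, to within 1.6 kcal/mol in eight cases of ten; a single barrier is another matter: its median move, 5.0 kcal/mol, is at least twice the gap's, 0.7 kcal/mol; how true the continuum model is lies outside these numbers.

This pair's own move of the gap, 1.1 kcal/mol, lies within the 1.6 kcal/mol of eight in ten; the pair's order holds: the trifluoromethyl member has the lower barrier in the gas phase and in the conductor-like model of acetonitrile.

How often such an estimate holds was counted on some computed cases of the class; for further cases it may hold less often.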